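A: Here is the step as drawn: `O=c1ccn([C@@H]2O[C@H](CO)[C@@H]([OH:1])[C@@]23CCCO3)c(=O)[nH]1.CN(C)c1cc[n+:2]([C:8](C)=O)cc1.CC(C)[C:9](=O)[O-:6]>>C[C:8](=O)[O:1][C@@H]1[C@@H](CO)O[C@@H](n2ccc(=O)[nH]c2=O)[C@]12CCCO2.CC(C)[C:9](=O)[OH:6].CN(C)c1cc[n:2]cc1`.

B: Which atoms matter?

A: O1 is the oxygen of a ring hydroxyl and carries H1, on the carbon next to a spiro carbon. N2 is the positively charged ring nitrogen of the acetyl dimethylaminopyridinium and bears the acetyl carbon C8. O6 is the negatively charged oxygen on C9 of the isobutyrate.

B: And what does the drawing demand?

A: O1-C8 forms and H1-O6 forms, while C8-N2 breaks and O1-H1 breaks. What happens here is an acyl transfer from an acyl pyridinium ion to an alcohol, with a carboxylate taking the proton.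

B: What could one say before any calculation?

A: The forecaster was given the structures, the changing bonds, the method and what was asked, and no number. It pictured the reactants as a tight ion pair in the gas phase. It expected charge attraction to stabilise that pair strongly. The forecaster reasoned that the reaction must give part of this up, and that this would keep the barrier from vanishing.

B: What would pull the other way?

A: The forecaster judged the acyl pyridinium a very strong electrophile. It reasoned that the carboxylate would make O1 much more nucleophilic. It thought the sugar oxygens would slightly acidify the hydroxyl. The forecaster concluded that the barrier would come from the balance of these effects.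

B: And the proton?

A: The forecaster reasoned that a carboxylate in the gas phase would be a weaker base than an alkoxide. It expected the proton to prefer O6 once O1 had bonded substantially to C8. It pictured H1 past the midpoint between O1 and O6. It expected H1-O6 to lie close to a slightly stretched hydroxyl bond and O1-H1 to be clearly elongated.

B: Now the calculation.

A: Behind the structures and energies stands OrbMol v2, a neural network potential. The potential mimics ωB97M-V/def2-TZVPD. Every electronic energy holds a correction from a small network trained on related steps at the potential's target DFT level. Barriers count from the starting minimum, in gas-phase electronic energy; at the reactant end the molecules form a single complex.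

B: How high does the barrier lie?

A: The calculation yields an 11.2 kcal/mol barrier. The blind forecast of 12.0 kcal/mol for the barrier lay 0.8 kcal/mol too high. Only one starting conformer and arrangement of the partners was followed.

B: And the energy of the whole step?

A: The step comes out with a reaction energy of -10.8 kcal/mol, from the first minimum to the last, where the products lie together as one complex.

B: What about the bonds at the saddle point?

A: Wiberg bond orders stem from GFN2-xTB. At C8 the optimised structure has O1-C8 of length 2.01 Å in the transition structure, against O1-C8 at 1.36 Å at the product end. The same structure carries an O1-C8 bond order of 0.27 in the transition state.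

B: The ring nitrogen?

A: Here the reactants show C8-N2 of length 1.46 Å at the path's start, and the saddle point shows a C8-N2 separation of 1.53 Å at the transition state. The bond there carries a C8-N2 bond order of 0.83.

B: Does the carbon of the isobutyrate enter?

A: C9-O6 appears in the numbers too, with a C9-O6 bond order of 1.28.

B: Now H1. What of its bond to O1?

A: The reactants have an O1-H1 length of 1.00 Å at the reactant end of the path. The saddle point has an O1-H1 bond order of 0.29 at the saddle point and O1-H1 at 1.30 Å in the transition structure. The guess of 1.30 Å for O1-H1 proved right to the printed digit.

B: And its bond to O6?

A: The products have H1-O6 of length 0.97 Å at the product end. The saddle point has an H1-O6 bond order of 0.54 at the saddle and H1-O6 at 1.13 Å in the transition structure. The guess of 1.12 Å for H1-O6 came out 0.01 Å too short. Electronic energies hold no zero-point energy, while a hydrogen moves in this step. The path ends with the pyridine off the carbon, and a shallow adduct in between cannot be ruled out at the reference level.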